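Which bonds have to be made and broken in `[CH2:6]=[S+:3][O-:4].C1C[CH:8]=[CH:9]C1>>C1C[C@H:8]2[CH2:6][S:3][O:4][C@H:9]2C1`? Two new bonds form, C6-C8 and O4-C9. No bond breaks as drawn: C6-S3 drops to a single bond, and C8-C9 drops to a single bond. S3-O4 is drawn single on both sides of the arrow.

What does each reactant bring to these changes? The three-atom chain `[CH2:6]=[S+:3][O-:4]` runs from a methylene end, C6, through S3 to O4. C6 is doubly bonded to S3, S3 bears a formal plus charge, and O4 bears a formal minus charge. The other reactant, `[CH:9]1=[CH:8]CCC1`, is a ring of five carbons with one double bond, C8-C9.

Which end of the chain goes to which carbon? C6 is joined to C8 and O4 is joined to C9, so the chain spans the two carbons of the alkene. S3 takes no new partner and stays between C6 and O4.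

What stands at the end of the arrow? The product `C1C[C@H:8]2[CH2:6][S:3][O:4][C@H:9]2C1` carries no formal charges. Its sulfur has two single bonds, one to C6 and one to O4. C8 and C9 remain in the carbocycle, each with one hydrogen, and both are drawn as stereocentres. They are also the two fusion atoms of a second ring, which runs through C8, C6, S3, O4 and C9.

How are the reacting atoms arranged on the way there? Both new bonds belong to the same step. At the saddle point C6, S3, O4, C9 and C8 form a ring of five atoms, and the shape is exo.

No structure was relaxed in a solvent: each number there rests on single points at the gas-phase geometries and is set against the gas phase; energies are electronic, at B3LYP-D3(BJ)/def2-SVP, the barrier counted from the complex of the two partners; 0.5 kcal/mol or less counts as about the same.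

The calculation gives a barrier of 14.5 kcal/mol in the gas phase.

For acetonitrile, the conductor-like model raises the barrier by 0.7 kcal/mol; SMD lowers it by 0.1 kcal/mol: the second counts as about the same as in the gas phase.

For toluene, the conductor-like model raises the barrier by 0.4 kcal/mol; SMD lowers it by 0.3 kcal/mol: both count as about the same as in the gas phase.

Acetonitrile and toluene leave the barrier about where the other does, 0.3 kcal/mol apart, both in the conductor-like model.

The charges are IAO charges.

The labelled atoms are C6, S3 and O4 of the three-atom chain and C8 and C9 of the alkene; at them C6-C8 forms, O4-C9 forms, C6-S3 drops to a single bond and C8-C9 drops to a single bond, with S3-O4 drawn single on both sides.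

Signs aside, the labelled atoms bear 0.52 e less charge at the transition state than at the reactant end of the path.

In every 100 steps computed alike whose labelled atoms bear over 0.10 e less charge, signs aside, at the transition state, acetonitrile in the conductor-like model lowers the barrier in 31, raises it in 33 and leaves it about the same in 36: this step belongs to the 33 with the higher barrier; in SMD acetonitrile leaves this step's barrier about the same. On the same geometries the more reliable ωB97M-V/def2-TZVP gives this step a gas-phase barrier of 22.0 kcal/mol.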